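Looking at `C[C@@:2]1([O:6][C:8](C)=O)C[C@@H:4]1C` beside `C[C:2](C[C@H:4](C)[C:8](C)=O)=[O:6]`, the forecaster thought at once of an acyl group shifting from oxygen to carbon. It reasoned that the ring bond would play the part that a pi bond would play in such a shift. Let us put the atoms on the board ourselves. In the reactant C2 is a ring carbon that carries a methyl group and the ester oxygen O6, and O6 is bonded to the acetyl carbon C8. C4 is the neighbouring ring carbon with its own methyl group. Between reactant and product C4-C2 breaks, C8-O6 breaks, C4-C8 forms, and C2-O6 rises to a double bond. The four reacting atoms C2, O6, C8 and C4 make up a ring of four at the saddle point, and the product is one open-chain molecule with two ketone groups.

How did the forecaster get from there to its guesses? The forecaster reasoned that the methyl group on C2 would steady positive charge building up there as O6 begins to donate. It thought that the methyl group on C4 would steady whatever anionic or radical character gathers on that carbon, but it was mistaken about the anionic part: a methyl group steadies a radical but, as a rule, not a carbanion. The forecaster pictured the acetyl carbon as a natural acceptor for C4. It expected the ring bond to be clearly stretched at the transition state, and it expected the new carbon-carbon bond to be long there as well. The forecaster judged that the step would release much energy, yet it concluded that the transition state would be central. On the height, the forecaster argued that giving up a carbon-carbon bond and a carbon-oxygen bond with only partial repayment should be costly.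

Now we turn to the geometry. At the saddle point the calculation gives lengths of 2.00 Å for C4-C2 and 1.61 Å for C8-O6 and 2.17 Å for C4-C8 at the transition state. A word on terms before we go on: by bond order is meant the Wiberg bond order in the IAO basis, by charge the IAO charge, at B3LYP-D3(BJ)/def2-SVP on the data set's geometries. For the ring bond and the ester bond the calculation gives this comparison: the bond order of C4-C2 at the transition state, 0.36, is smaller than that of C8-O6, 0.61. The new bond shows a bond order of 0.35 for C4-C8 at the transition state, and the carbonyl in the making shows a bond order of 1.23 for C2-O6. Expressed as shares of change, C4-C2 has made 62% of its change in bond order, and C8-O6 has made 44% of its change in bond order. For the third bond, C4-C8 has made 37% of its change in bond order. Over the set, on average the three forming and breaking bonds stand at 47% of their change in bond order. The charges tell us where the electrons sit in that four-membered ring: the calculation finds a charge of -0.24 e on C4 and a charge of 0.46 e on C8. On the other two corners it finds a charge of -0.40 e on O6 and a charge of 0.38 e on C2.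

That leaves the energies, and we fix the convention once: unless something else is named, an energy here is an electronic energy at B3LYP-D3/TZVP in the gas phase, and a barrier is counted from the reactant as the data set optimised it on its own. The RGD1 data set gives the energies, at B3LYP-D3/TZVP; ours, on the set's geometries, are the bond orders and charges, at B3LYP-D3(BJ)/def2-SVP; the set assigned the saddle point to this reaction with a trained classifier, and it reports no path followed from it at a DFT level. The data set lists this step in the opposite direction: the side told here as the reactant is the one that it lists as the product, and the barrier told here is counted from the data set's own energies of the saddle point and of that side. For the climb the calculation gives a barrier in electronic energy at B3LYP-D3/TZVP in the gas phase (above the reactant as the data set optimised it on its own) that comes to 63.1 kcal/mol. Between the two sides it gives a reaction energy of -14.8 kcal/mol in electronic energy at B3LYP-D3/TZVP in the gas phase (between the molecules of the two sides, each as the data set optimised it on its own). For the way back it gives a reverse barrier of 77.9 kcal/mol in electronic energy at B3LYP-D3/TZVP in the gas phase (above the product as the data set optimised it on its own).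

We can now go down the board item by item. On the ring bond: the blind forecast of 2.15 Å for C4-C2 at the transition state came out 0.15 Å too long, which counts as a hit. On the new carbon-carbon bond: the forecast of 2.35 Å for C4-C8 came out 0.18 Å too long. On the place of the transition state: the blind forecast that the transition state would be central holds: the transition state is central. On the height: the blind forecast of 48.0 kcal/mol for the barrier in electronic energy at B3LYP-D3/TZVP in the gas phase (above the reactant as the data set optimised it on its own) came out 15.1 kcal/mol too low.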